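Notes to self: start with what hangs on the reacting atoms in `Clc1ccccc1[C:4](=[O:6])[SiH3:7]>>Clc1ccccc1[C:4][O:6][SiH3:7]`. C4 is a carbonyl carbon. It carries O6 through a double bond, Si7 through a single bond, and a benzene ring as its third substituent. That ring has a chlorine on the carbon next to the one bonded to C4, ortho to the acyl carbon. Si7 is a silyl silicon with three hydrogens, and C4 is its one neighbour besides those hydrogens. O6 is terminal, bonded to C4 alone.

As drawn, from left to right, this step is a 1,2-shift of silicon from carbon to oxygen in an acylsilane.

On the right-hand side, Si7-O6 is the new bond and Si7-C4 is gone. C4-O6 drops to a single bond. O6 now stands between C4 and Si7, bonded to both. C4 ends up with two bonds as drawn, one to O6 and one to the ring, and it bears no hydrogen. The product is a carbene, with the silyloxy group and the chlorinated ring as the two substituents on C4.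

Only the level of the energy changes: the geometries are those of B3LYP-D3(BJ)/def2-SVP; the energies are electronic, in the gas phase; reaction energies are differences between the reactant and the product, each at its lowest located minimum. For this step the calculation gives a reaction energy of 33.6 kcal/mol at B3LYP-D3(BJ)/def2-SVP and of 29.4 kcal/mol at B3LYP-D3(BJ)/def2-TZVP: the reaction energy shifts by -4.2 kcal/mol. Over 105 counted steps of this class, the shift has its median at -3.7 kcal/mol; -4.2 kcal/mol to -3.3 kcal/mol holds eight of ten; this step is among those counted and lies at the lower end of that span. With a further step of this class in hand, the estimate of the reaction energy at B3LYP-D3(BJ)/def2-TZVP is the value at B3LYP-D3(BJ)/def2-SVP less 3.7 kcal/mol, usually to within 0.5 kcal/mol, that span's farthest reach from its median; the margin tells how well the one level can stand in for the other in this class, not how accurate either is. On this step: 33.6 kcal/mol less 3.7 kcal/mol gives 29.9 kcal/mol; at B3LYP-D3(BJ)/def2-TZVP the calculation gives 29.4 kcal/mol; 0.5 kcal/mol apart, inside the margin.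

How often such an estimate holds was counted on some computed cases of the class; for further cases it may hold less often.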